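`CC(=O)[N-:7]/[N+:1](C)=[N:5]/C.CCOC(=O)[C:3]#[CH:2]`

An acetyl group sits on N7 of `CC(=O)[N-:7]/[N+:1](C)=[N:5]/C`, and N1 and N5 each carry a methyl group. In `CCOC(=O)[C:3]#[CH:2]` an ester group sits on C3, and C2 carries one hydrogen. The reaction as drawn is `CC(=O)[N-:7]/[N+:1](C)=[N:5]/C.CCOC(=O)[C:3]#[CH:2]>>CCOC(=O)[C:3]1=[CH:2][N:7](C(C)=O)[N:1](C)[N:5]1C`. As drawn, from left to right, this step is a 1,3-dipolar cycloaddition of an azimine to an alkyne.

Where do the formal charges lie in the chain of three nitrogen atoms? N7 and N5 are the two ends of the chain, and N1 stands between them. N7 bears the negative charge and N1 bears the positive one. N5 has no formal charge and is joined to N1 by a double bond.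

Which new bonds join the two molecules? Two bonds form, N5-C3 and N7-C2. N5, the end with the methyl group, bonds to the carbon with the ester group. N7, the end with the acetyl group, bonds to the carbon with the hydrogen.

What becomes of the multiple bonds of the two reactants? N5-N1 drops to a single bond. C3-C2 is a triple bond in the alkyne and a double bond in the product.

What does the product look like? It has a five-membered ring of two carbon atoms and three nitrogen atoms. Each ring nitrogen has three single bonds, and no atom of the product bears a formal charge.

The structures are the gas-phase ones throughout, and a solvent model is laid on them in single-point calculations; the level is B3LYP-D3(BJ)/def2-SVP throughout, and the kind of energy is electronic; each barrier stands above the separated molecules. This step's barrier stands at 3.3 kcal/mol in a conductor-like polarizable continuum model of acetonitrile and at 2.1 kcal/mol in the SMD (solvation model based on density) continuum model of acetonitrile; that makes a shift of -1.2 kcal/mol. Looking at all 418 counted steps of this class, this change of model moves the barrier by -1.0 kcal/mol in the median; -1.5 kcal/mol to -0.5 kcal/mol covers eight of ten steps; this step, itself counted, lies within that span. Should a further step of the class come up, take 1.0 kcal/mol off its barrier in the conductor-like model of acetonitrile to estimate the one in the SMD model of acetonitrile; that estimate has a margin of 0.5 kcal/mol (so far does the span reach from its median); the margin takes up the spread of the shift: how near a continuum model comes to a real solvent is another matter. With this step's own numbers the rule reads 3.3 kcal/mol less 1.0 kcal/mol, or 2.3 kcal/mol, and the calculation in the SMD model of acetonitrile has 2.1 kcal/mol; the gap, 0.2 kcal/mol, lies inside the margin; had nothing been taken off, 1.2 kcal/mol would lie between the two.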